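`CC(=O)[C:7](C)=[N+:1]=[N-:4].CCS(=O)(=O)[C:6]#[N:3]`

Question: how high is the barrier of the step below, and what does that number depend on?

The ring in which the bonds change has five atoms, C7, N1, N4, N3 and C6, and it is built in this reaction: `CC(=O)[C:7](C)=[N+:1]=[N-:4].CCS(=O)(=O)[C:6]#[N:3]>>CCS(=O)(=O)[C:6]1=[N:3][N:4]=[N:1][C@@:7]1(C)C(C)=O`. The step drawn here, read from left to right, is a 1,3-dipolar cycloaddition of a diazo compound to a cyano group.

C7 is the diazo carbon and carries a methyl group and a carbonyl group. C6 is the cyano carbon, bonded to the sulfur of the ethylsulfonyl group. Two bonds form, C7-C6 and N4-N3. C7-N1 drops to a single bond. C6-N3 is drawn triple in the cyano group and double in the ring. In the transition state the non-reacting carbonyl group on C7 is s-cis, its oxygen on the same side of its bond to C7 as the double bond C7-N1.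

Two questions are open. From which starting point is the barrier counted? And how far does the number move when the method for the energy changes while the geometries stay fixed?

The setting, unless another is named: electronic energy, ωB97M-V/def2-TZVP//B3LYP-D3(BJ)/def2-SVP, the gas phase, with a barrier measured from the separated molecules. Counted that way, the saddle point carries a barrier that comes to 11.2 kcal/mol above the separated molecules, in electronic energy at ωB97M-V/def2-TZVP//B3LYP-D3(BJ)/def2-SVP in the gas phase.

The two molecules also meet in a complex, the minimum at the reactant end of the path, and this minimum is a starting point of its own. From it, the same saddle point carries a barrier that comes to 15.7 kcal/mol above the complex of the two partners, in electronic energy at ωB97M-V/def2-TZVP//B3LYP-D3(BJ)/def2-SVP in the gas phase.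

Consider now the energies of the optimised geometries themselves. There the saddle point carries a barrier that comes to 4.3 kcal/mol above the separated molecules, in electronic energy at B3LYP-D3(BJ)/def2-SVP in the gas phase. Counted from the complex of the two partners the barrier in electronic energy at B3LYP-D3(BJ)/def2-SVP in the gas phase is 7.4 kcal/mol higher than counted from the separated molecules. The depth of the complex is no sharp number here: in a double-zeta basis close partners borrow each other's basis functions, and that lowers both the complex and the transition state by a few kcal/mol against the separated molecules.

What do other methods give for the same structures? The barrier in electronic energy above the separated molecules in the gas phase, always with the saddle point and the minima on both sides as optimised at B3LYP-D3(BJ)/def2-SVP, comes to 4.3 kcal/mol at B3LYP-D3(BJ)/def2-SVP, 15.9 kcal/mol at B3LYP/6-31G(d), 7.5 kcal/mol at M06-2X/6-311+G(d,p), 14.5 kcal/mol at ωB97X-D/def2-TZVP and 11.2 kcal/mol at ωB97M-V/def2-TZVP. One at a time, going from B3LYP-D3(BJ)/def2-SVP to B3LYP/6-31G(d)//B3LYP-D3(BJ)/def2-SVP, in electronic energy in the gas phase, raises the barrier, counted from the separated molecules, by 11.6 kcal/mol. Next, going from B3LYP-D3(BJ)/def2-SVP to M06-2X/6-311+G(d,p)//B3LYP-D3(BJ)/def2-SVP, in electronic energy in the gas phase, raises the barrier, counted from the separated molecules, by 3.2 kcal/mol. And going from B3LYP-D3(BJ)/def2-SVP to ωB97X-D/def2-TZVP//B3LYP-D3(BJ)/def2-SVP, in electronic energy in the gas phase, raises the barrier, counted from the separated molecules, by 10.2 kcal/mol.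

Where does the step lead? The step has a -11.4 kcal/mol reaction energy between the minima at the two ends of the path, in electronic energy at ωB97M-V/def2-TZVP//B3LYP-D3(BJ)/def2-SVP in the gas phase. The same path also has a -7.1 kcal/mol reaction energy between the minima at the two ends of the path, in electronic energy at B3LYP-D3(BJ)/def2-SVP in the gas phase.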